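Which bonds have to be made and broken to get from the two molecules to the product in `Cl[C:6]#[N+:5][N-:3]c1ccccc1.O=C(C(F)(F)F)[CH:1]=[CH2:7]>>O=C(C(F)(F)F)[C@H:1]1[C:6](Cl)=[N:5][N:3](c2ccccc2)[CH2:7]1`?

The bonds to make are C6-C1 and N3-C7. The step drawn here, read from left to right, is a 1,3-dipolar cycloaddition of a nitrile imine to an alkene. Let us take the molecules one at a time. On the left, `Cl[C:6]#[N+:5][N-:3]c1ccccc1` is an open chain: a chlorine atom on C6, a triple bond from C6 to N5, a single bond from N5 to N3, and a phenyl ring on N3. As drawn, N5 carries a positive formal charge and N3 a negative one. Its partner `[CH2:7]=[CH:1]C(=O)C(F)(F)F` is a ketone: C1 and C7 share a double bond, C7 is a methylene end with two hydrogens, and C1 carries one hydrogen and the carbonyl carbon, whose other substituent is a trifluoromethyl group. On the right stands one molecule, `O=C([C@@H:1]1[CH2:7][N:3](c2ccccc2)[N:5]=[C:6]1Cl)C(F)(F)F`, with a ring of five atoms: C1, C6, N5, N3 and C7. N5 lies between C6 and N3, and C1 is bonded to C7, so the two new bonds close the ring. As for what is broken, the drawing shows no pair of atoms that comes apart. Instead, C1-C7 drops to a single bond, and C6-N5, a triple bond on the left, is a double bond on the right. Both formal charges are gone from the product. C1 is drawn there as a stereocentre.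

Electronic energies in the gas phase are used throughout; only the level of the energy changes: the geometries are those of B3LYP-D3(BJ)/def2-SVP; a reaction energy is the difference between the separate, relaxed molecules of the two sides. From B3LYP/def2-SVP to B3LYP-D3(BJ)/def2-SVP this step's reaction energy goes from -58.4 kcal/mol to -66.5 kcal/mol: a shift of -8.1 kcal/mol. In this class, with 323 steps counted, the same change of level shifts the reaction energy by -7.1 kcal/mol in the median, by -9.2 kcal/mol to -5.6 kcal/mol in eight of ten; among those counted, this step lies inside that span. For a further step of this class, the estimate of the reaction energy at B3LYP-D3(BJ)/def2-SVP is the value at B3LYP/def2-SVP less 7.1 kcal/mol, allowing 2.1 kcal/mol, as far as that span reaches from the median; the margin is on the shift between the two levels alone, not on how accurate either level is. Worked on this step, -58.4 kcal/mol less 7.1 kcal/mol makes -65.5 kcal/mol; at B3LYP-D3(BJ)/def2-SVP the calculation gives -66.5 kcal/mol; the difference, 1.0 kcal/mol, is inside the margin.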